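What the forecaster had: the structures, the bonds that change, the level, the medium and the question. What it lacked: every number of the calculation. The step as drawn: `FC(F)C1(C(F)F)C[C:5](=[S:7])C1.C[C:9](=[O:4])[O:6][OH:2]>>FC(F)C1(C(F)F)C[C:5](=[S:7]=[O:2])C1.C[C:9]([OH:4])=[O:6]`

The step drawn here, read from left to right, is an oxidation of a thiocarbonyl compound at sulfur to a sulfine (a thiocarbonyl oxide) by a peracid.

To fix the names, partner A is `FC(F)C1(C(F)F)C[C:5](=[S:7])C1`, which bears C5 and S7, and partner B is `C[C:9](=[O:4])[O:6][OH:2]`, which bears O2, H2, O4, O6 and C9. Reading the drawing, the four-membered ring holds C5, which carries S7 as a thiocarbonyl, and the ring carbon across from C5 bears two difluoromethyl groups. In the peracid, O2 carries H2 and is joined to O6, and O6 sits on C9, which also carries O4 as a carbonyl oxygen. Two bonds form, S7-O2 and H2-O4. Two break, O2-H2 and O2-O6.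

From these structures one would expect S7 to act as a soft nucleophile. Its lone pair should attack O2 along the axis of the weak O2-O6 bond. The forecaster reasoned that H2 would migrate to O4 at the same time, so that the leaving group would depart as a neutral acid. The forecaster thought the two difluoromethyl groups would make S7 a somewhat weaker nucleophile and the barrier a little higher. It reasoned that the weak oxygen-oxygen bond and the strong new bonds should work the other way. The forecaster inferred one figure for the barrier from that balance. For the geometry the forecaster pictured O2-O6 as stretched but still unbroken. The forecaster expected the proton transfer to lag, with H2 still mostly bonded to O2. The forecaster guessed a figure for each of H2-O4 and O2-O6. It reasoned that bond breaking would be substantially advanced while the new bonds would not yet be formed. The forecaster concluded that the transition state should be central.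

Now the calculation. What follows is electronic energy at PBE0-D3(BJ)/def2-TZVP on geometries from B3LYP-D3(BJ)/def2-SVP in the gas phase, with each barrier counted from the separated molecules, wherever nothing else is named. For the overall step it gives a reaction energy that comes to -47.5 kcal/mol between the separate, relaxed molecules of the two sides, in electronic energy at PBE0-D3(BJ)/def2-TZVP//B3LYP-D3(BJ)/def2-SVP in the gas phase. On the height of the step, the barrier in electronic energy above the separated molecules in the gas phase, always with the saddle point and the minima on both sides as optimised at B3LYP-D3(BJ)/def2-SVP, comes to 7.7 kcal/mol at B3LYP-D3(BJ)/def2-SVP, 8.3 kcal/mol at B3LYP-D3(BJ)/6-31G(d), 22.1 kcal/mol at M06-2X/6-31G(d), 11.6 kcal/mol at PBE0-D3(BJ)/def2-SVP and 11.4 kcal/mol at PBE0-D3(BJ)/def2-TZVP. The blind forecast of 12.0 kcal/mol for the barrier in electronic energy above the separated molecules at PBE0-D3(BJ)/def2-TZVP//B3LYP-D3(BJ)/def2-SVP in the gas phase proved 0.6 kcal/mol too high, which counts as a hit.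

Geometry next, with the peroxide link. The path opens with an O2-O6 distance of 1.43 Å at the reactant end of the path and comes to an O2-O6 distance of 1.87 Å at the transition state. The forecast of 1.85 Å for O2-O6 proved 0.02 Å too short, which counts as a hit.

Then the hydrogen, caught between its two oxygens. The optimised saddle point has an O2-H2 distance of 1.01 Å and an H2-O4 distance of 1.63 Å. The forecast of 1.65 Å for H2-O4 proved 0.02 Å too long, which counts as a hit.

The new sulfur-oxygen contact still needs a look: the structure has an S7-O2 distance of 2.11 Å, against an S7-O2 distance of 1.53 Å at the product end of the path.

What about the orbitals of the two partners? Here the gap from the HOMO of partner B to the LUMO of partner A at B3LYP-D3(BJ)/def2-SVP, 5.5 eV, is smaller than the gap from the HOMO of partner A to the LUMO of partner B at B3LYP-D3(BJ)/def2-SVP, 5.8 eV. And the cost of bringing them to the saddle point? The 0.4 kcal/mol of electronic energy to distort partner A, the 29.4 kcal/mol of electronic energy to distort partner B and the electronic interaction energy of -22.1 kcal/mol between them add up to the barrier of 7.7 kcal/mol in electronic energy above the separated molecules at B3LYP-D3(BJ)/def2-SVP in the gas phase.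

Last question: how far along is each bond at the saddle point? The charges are IAO charges and the bond orders are of Wiberg's kind, in the IAO basis, at B3LYP-D3(BJ)/def2-SVP. On the leaving side, O6 goes from -0.16 e on O6 at the reactant end of the path to -0.37 e on O6 at the transition state. Between the molecules, partner A has given up 0.46 e of charge at the transition state, and partner B has taken up 0.46 e of charge at the transition state. For the two heavy-atom bonds, O2-O6 has covered 52% of the way to its product bond order at the transition state, and S7-O2 has covered 41% of the way to its product bond order. For the two bonds to hydrogen, O2-H2 has covered 8% of the way to its product bond order, and H2-O4 has covered 15% of the way to its product bond order. Over all four, the four forming and breaking bonds have made 29% of their change in bond order on average. The computed structure also has a synchronicity of 0.60 at the transition state. The path runs in one stage. The blind forecast that the transition state would be central does not hold: the transition state is early.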